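`CC(C)(C)[S@:1](=[O:4])[S:5][CH2:3]c1cccc(Cl)c1`

Notes to self. On S1 sits a carbon with three methyl groups, on C3 a benzene ring with a chlorine at the meta position, and the sulfur atoms S1 and S5 are bonded to each other. The step as drawn: `CC(C)(C)[S@:1](=[O:4])[S:5][CH2:3]c1cccc(Cl)c1>>CC(C)(C)[S:1][OH:4].Clc1cccc([CH:3]=[S:5])c1`. As drawn, from left to right, this step is a syn elimination of a thiosulfinate over five centres, giving a thiocarbonyl compound and a sulfenic acid.

Left side, one molecule, `CC(C)(C)[S@:1](=[O:4])[S:5][CH2:3]c1cccc(Cl)c1`. S1 has three partners: the carbon with the three methyl groups, O4 by a double bond, and S5. The stereo mark on S1 gives that sulfur a set configuration. S5 links S1 to C3. C3 is a methylene carbon, with H3 as one of its two hydrogens and the chlorophenyl ring as its carbon partner.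

Right side, two molecules. The sulfenic acid is `CC(C)(C)[S:1][OH:4]`: S1 has its carbon group and O4, O4 carries the former H3, and S1 has no stereo mark here. The thiocarbonyl compound is `[S:5]=[CH:3]c1cccc(Cl)c1`: C3 has the chlorophenyl ring, one hydrogen and S5, and S5 has C3 as its sole partner. All three molecules are drawn neutral, with no formal charges.

New on the product side is H3-O4; H3-C3 and S5-S1 are gone. The C3-S5 bond rises to a double bond, and S1-O4 drops to a single bond. The reacting atoms H3, O4, S1, S5 and C3 form a ring of five atoms.

One set of geometries, optimised at B3LYP-D3(BJ)/def2-SVP, serves both levels; the energies are electronic, in the gas phase; each reaction energy is taken between the separate, relaxed molecules of the two sides. For this step the calculation gives a reaction energy of 5.7 kcal/mol at B3LYP/def2-SVP and of 14.6 kcal/mol at B3LYP-D3(BJ)/def2-SVP: a shift of +8.9 kcal/mol. For this class (96 counted steps), the shift has a median of +7.7 kcal/mol, eight of ten from +6.2 kcal/mol to +8.9 kcal/mol; this step is among those counted and lies at the upper end of that span. As to a further step of the class, add 7.7 kcal/mol to the value at B3LYP/def2-SVP, and the result estimates that step's reaction energy at B3LYP-D3(BJ)/def2-SVP, usually to within 1.5 kcal/mol (how far that span reaches from its median); the margin tells how well the one level can stand in for the other in this class, not how accurate either is. Worked on this step, 5.7 kcal/mol plus 7.7 kcal/mol makes 13.4 kcal/mol; the value computed at B3LYP-D3(BJ)/def2-SVP is 14.6 kcal/mol, 1.2 kcal/mol away, inside the margin; without the median shift the two values lie 8.9 kcal/mol apart.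

How often such an estimate holds was counted on some computed cases of the class; for further cases it may hold less often.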